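`CC(=O)N[C:5](/[CH:6]=[CH:7]/COC[CH:2]=[CH2:1])=[CH2:9]`

Notes to self. Two bonds to make in this step, C7-C2 and C9-C1: `CC(=O)N[C:5](/[CH:6]=[CH:7]/COC[CH:2]=[CH2:1])=[CH2:9]>>CC(=O)N[C:5]1=[CH:6][C@H:7]2COC[C@H:2]2[CH2:1][CH2:9]1`. In the reactant C9 is the methylene end on C5, and C5 also carries the nitrogen of the acetamide group. C5-C9 and C7-C6 are drawn double, with C6-C5 single between them. From C7 a chain runs through a methylene, the ether oxygen and a second methylene to C2, and C2-C1 is the double bond at the end of that chain. Across the step C7-C6 drops to a single bond, C5-C9 drops to a single bond and C2-C1 drops to a single bond, while C6-C5 rises to a double bond. The drawn product has a six-membered carbon ring, C5, C6, C7, C2, C1 and C9, fused to a five-membered ring that holds the oxygen, and the two rings share C7-C2. As drawn, from left to right, this step is an intramolecular Diels-Alder reaction. At the saddle point the two rings meet at C7-C2 and the fusion is cis.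

The saddle point and the minima on both sides were optimised at B3LYP-D3(BJ)/def2-SVP, and the other levels here are single points on those structures. How high is the barrier at each level? What are the reaction energies? How far does each single point stand from the level of the optimisation?

For the energies, here the level is B3LYP-D3(BJ)/def2-SVP in the gas phase, energies are told in electronic energy and a barrier is measured from the reactant at its lowest located minimum, save where something else is named. The climb to the saddle point comes out as a 19.5 kcal/mol barrier at B3LYP-D3(BJ)/def2-SVP in the gas phase, in electronic energy, above the reactant at its lowest located minimum. One single point on those structures gives a 22.2 kcal/mol barrier at B3LYP-D3(BJ)/def2-TZVP//B3LYP-D3(BJ)/def2-SVP in the gas phase, in electronic energy, above the reactant at its lowest located minimum. The other single point gives a 23.6 kcal/mol barrier at M06-2X/6-311+G(d,p)//B3LYP-D3(BJ)/def2-SVP in the gas phase, in electronic energy, above the reactant at its lowest located minimum.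

Now the reaction energies, in the same order. The level of the optimisation gives a -39.8 kcal/mol reaction energy at B3LYP-D3(BJ)/def2-SVP in the gas phase, in electronic energy, between the reactant and the product, each at its lowest located minimum. Next comes a -33.4 kcal/mol reaction energy at B3LYP-D3(BJ)/def2-TZVP//B3LYP-D3(BJ)/def2-SVP in the gas phase, in electronic energy, between the reactant and the product, each at its lowest located minimum. The remaining single point gives a -40.7 kcal/mol reaction energy at M06-2X/6-311+G(d,p)//B3LYP-D3(BJ)/def2-SVP in the gas phase, in electronic energy, between the reactant and the product, each at its lowest located minimum.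

Then the barriers again, each single point set against the level of the optimisation. From B3LYP-D3(BJ)/def2-SVP to B3LYP-D3(BJ)/def2-TZVP//B3LYP-D3(BJ)/def2-SVP the barrier, counted from the reactant at its lowest located minimum, rises by 2.7 kcal/mol; both barriers are in electronic energy in the gas phase. For the other single point, from B3LYP-D3(BJ)/def2-SVP to M06-2X/6-311+G(d,p)//B3LYP-D3(BJ)/def2-SVP the barrier, counted from the reactant at its lowest located minimum, rises by 4.1 kcal/mol; both barriers are in electronic energy in the gas phase.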